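At the reactant end of the path the molecule is an open chain, and the reaction as drawn is `FC(F)(F)[C:7](=[N+:8]=[N-:5])/[CH:2]=[N:4]/C1CC1>>FC(F)(F)[c:7]1[n:8][n:5][n:4](C2CC2)[cH:2]1`. The step drawn here, read from left to right, is a ring closure of an alpha-diazoimine to a 1,2,3-triazole.

Read the left side atom by atom. C7 carries the trifluoromethyl group and stands in a double bond to N8, and N8 stands in a double bond to N5, the outer atom of the diazo unit. N8 bears the formal positive charge and N5 the formal negative charge. A single bond joins C7 to C2, which carries one hydrogen, and C2 stands in a double bond to N4. N4 bears the cyclopropyl ring. The chain N5, N8, C7, C2, N4 thus has five atoms, with N5 and N4 at its two ends.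

Now the right side. The product, `FC(F)(F)[c:7]1[cH:2][n:4](C2CC2)[n:5][n:8]1`, is drawn with a five-membered ring of three nitrogens and two carbons. The one new bond is N4-N5, which joins the two ends of the chain, and no bond is drawn as broken. C2-C7, N4-C2 and N8-N5 also lie in the new ring. The trifluoromethyl group stays on C7, the cyclopropyl ring stays on N4, and C2 keeps its hydrogen.

For the numbers that come next, the level is B3LYP-D3(BJ)/def2-SVP in the gas phase, the energies are given in electronic energy and a barrier is counted from the minimum at the reactant end of the path, unless something else is named. The bond orders are of Wiberg's kind, in the IAO basis.

N4 and N5 are the atoms to look at along the path. 1% of the way along the stretch of the path in which the bonds change, the electronic energy at B3LYP-D3(BJ)/def2-SVP in the gas phase lies 5.2 kcal/mol above the minimum at the reactant end of the path; N4-N5 measures 2.66 Å (bond order 0.12).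

Where on this stretch does the transition state lie? The transition state lies at 33% of the stretch of the path in which the bonds change.

How high is the barrier at that transition state? The calculation finds a barrier that comes to 6.6 kcal/mol above the minimum at the reactant end of the path, in electronic energy at B3LYP-D3(BJ)/def2-SVP in the gas phase. Beside it stands a barrier that comes to 9.1 kcal/mol above the minimum at the reactant end of the path, in electronic energy at ωB97M-V/def2-TZVP//B3LYP-D3(BJ)/def2-SVP in the gas phase.

How far has the bond change come at the transition state? Judged by how far the bond change has come at the transition state, 21% (under 40% early, over 60% late), the transition state is early; the per cent of the stretch says where it lies on the way, which is another measure. The path runs in two stages through a single transition state, with no minimum between them.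

At what point of the stretch does the new bond between N4 and N5 reach the midpoint of its change? N4-N5 is half changed at 64% of the stretch of the path in which the bonds change.

The bond to look at is N4-N5. 97% of the way along the stretch of the path in which the bonds change, the electronic energy at B3LYP-D3(BJ)/def2-SVP in the gas phase lies 12.4 kcal/mol below the minimum at the reactant end of the path; N4-N5 measures 1.45 Å (bond order 1.14). At 97% of that stretch the path is not yet at its end: the energy there lies 8.3 kcal/mol above the minimum at the product end of the path. The step as a whole comes out with a reaction energy that comes to -20.7 kcal/mol between the minima at the two ends of the path, in electronic energy at B3LYP-D3(BJ)/def2-SVP in the gas phase.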